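Student: How do I read this reaction, `CC/[CH:7]=[N+:8](/C)[O-:4].COC[C:5]#[CH:3]>>CC[C@H:7]1[N:8](C)[O:4][CH:3]=[C:5]1COC`, and how high is its barrier?

Tutor: Two bonds have to be made, C7-C5 and O4-C3. Two multiple bonds have to give up order: C7-N8 drops to a single bond, and C5-C3 drops from a triple to a double bond. As drawn, from left to right, this step is a 1,3-dipolar cycloaddition of a nitrone to an alkyne.

Take the nitrone. C7 carries an ethyl group and one hydrogen, and it is double-bonded to N8. N8 carries a methyl group and the oxygen O4. As drawn, N8 bears the formal positive charge and O4 the formal negative charge. So the chain C7, N8, O4 offers two ends for new bonds, C7 and O4, with N8 in the middle.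

Now the alkyne, whose one triple bond is C5-C3. C3 is the terminal carbon and carries one hydrogen. C5 carries a methoxymethyl group: a methylene joined to an ether oxygen, which in turn carries a methyl group. The two alkyne carbons are therefore different, and the reaction as drawn pairs the ends in one particular way. C7 is joined to C5, the carbon with the methoxymethyl group, and O4 is joined to C3, the carbon with the hydrogen. Both new bonds belong to the same step.

The product has a new five-membered ring of C7, N8, O4, C3 and C5, and the formal charges are gone. C7 now bears the ethyl group and its hydrogen, with a defined configuration as drawn. C3 bears its hydrogen and C5 the methoxymethyl group, and these two carbons share the one carbon-carbon double bond of the ring.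

Counted from the separated molecules; in this class two molecules meet at the saddle point; all at B3LYP-D3(BJ)/def2-SVP, geometries and harmonic frequencies too, as ideal gases at 298.15 K and 1 atm each. A Gibbs free energy of activation adds to the electronic barrier the changes in zero-point energy, thermal enthalpy and, times minus the temperature, entropy. This reaction's barrier: 7.4 kcal/mol in electronic energy, 21.3 kcal/mol in free energy; the correction is +13.9 kcal/mol. Two molecules become one unit at the saddle point, so free motion turns into vibration: the entropy term alone comes to +13.2 kcal/mol. 201 reactions of the class are counted: their median correction is +13.1 kcal/mol, and four of five run from +12.0 kcal/mol to +14.2 kcal/mol; here it lies inside that range. A margin of 1.1 kcal/mol around the electronic barrier plus 13.1 kcal/mol took in at least four in five of these reactions: keep it for a further reaction. For this reaction the sum is 20.5 kcal/mol, the computed barrier 21.3 kcal/mol: a gap of 0.8 kcal/mol, inside the margin.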